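Reading the drawn structures, nothing else yet: `c1(ccc(F)cc1)C[N:7](Cn1c2ccccc2oc1=O)C1CC1.[CH2:9]([Br:2])C=C>>C=C[CH2:9][N@@+:7](Cc1ccc(F)cc1)(Cn1c(=O)oc2ccccc21)C1CC1.[Br-:2]`. N7 is a tertiary amine nitrogen with three carbon groups on it: a cyclopropyl ring, a fluorobenzyl group, and a methylene whose other bond goes to the ring nitrogen of the fused heterocycle. N7 bears no hydrogen. C9 is a methylene sitting between Br2 and the vinyl group, and its other two neighbours are hydrogens. On the product side N7 has four different carbon groups and a formal positive charge, and Br2 stands alone as bromide. Two bonds are at stake: N7-C9 forms and C9-Br2 breaks. What happens here is a displacement of halide from an alkyl halide by a tertiary amine.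

One definition for these notes: charges and Wiberg bond orders were computed with GFN2-xTB. Open points: how long are N7-C9 and C9-Br2 in the transition state? What are their bond orders? Which partner gives up electrons, the substrate or the allyl bromide? How high does the barrier lie?

Reference length: the allyl bromide has C9-Br2 measuring 1.97 Å at the path's start. The calculation has 1.99 Å for N7-C9 and 2.58 Å for C9-Br2 at the transition state. The same structure has N7-C9 with a bond order of 0.34 and C9-Br2 with a bond order of 0.45. Set beside these for the new bond, there is N7-C9 at 1.52 Å at the path's end.

Now the electrons. The substrate has given up charge at the transition state, and the allyl bromide has taken up charge at the transition state.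

That leaves the height. Both geometries and energies stem from OrbMol v2 (a neural network potential). For the energy, gas-phase electronic energy is meant, counted from the isolated molecules, save where noted. The step comes out with a 25.7 kcal/mol barrier. The path started from one initial conformer. The potential mimics ωB97M-V in def2-TZVPD.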